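On the left of `C[C@@:7]1(c2ccccc2)[CH:6]=[CH:2][CH2:9][S:8]1(=O)=O>>C/[C:7](c1ccccc1)=[CH:6]/[CH:2]=[CH2:9].O=[S:8]=O`, a methyl group and a phenyl group both sit on C7, and C7 is bonded directly to S8, the sulfur that carries two oxygens. The other neighbour of S8 is C9, a plain methylene with two hydrogens and no substituent. Going round the ring from C7, I count C6, C2, C9 and S8: five ring atoms, with a double bond between C6 and C2, and each of those two carbons holds one hydrogen. C7 has four different groups on it, namely methyl, phenyl, S8 and C6, and it is a stereocentre in the ring as drawn.

The right-hand side has no five-membered ring left. The sulfur leaves with its two oxygens as sulfur dioxide, `O=S=O`, and the four ring carbons stay joined in a chain as the diene `C=C/C=C(/C)c1ccccc1`.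

Now the bookkeeping I do with any drawing like this. C7-S8 breaks and C9-S8 breaks, and those are the only bonds lost. Nothing new joins two atoms that were apart: each carbon in the chain keeps its carbon neighbours, and what changes is where the double bonds stand. C6-C2 drops to a single bond, while C7-C6 rises to a double bond and C2-C9 rises to a double bond. That makes all five ring bonds part of the change. C7 ends up as one terminus of the diene with methyl and phenyl still on it, and it is no longer a stereocentre. C9 ends up as a bare methylene terminus. The two bonds to sulfur are unlike as drawn: one runs to a carbon with methyl and phenyl, the other to a carbon bearing only hydrogens besides its ring neighbour. How high is the barrier to losing the sulfur unit?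

Energies are electronic, at B3LYP-D3(BJ)/def2-SVP; the barrier is counted from the minimum at the reactant end of the path; each number in a solvent rests on single points at the gas-phase geometries and is set against the gas phase; 0.5 kcal/mol or less counts as about the same. In the calculation, this step has a barrier of 17.4 kcal/mol in the gas phase. For acetonitrile, the conductor-like model raises the barrier by 1.1 kcal/mol; SMD raises it by 1.2 kcal/mol. For toluene, the conductor-like model raises the barrier by 0.6 kcal/mol; SMD raises it by 0.4 kcal/mol: the second counts as about the same as in the gas phase. Acetonitrile and toluene leave the barrier about where the other does, 0.5 kcal/mol apart, both in the conductor-like model. Charges are IAO charges. The labelled atoms are the ring carbons C7, C6, C2 and C9 and the sulfur S8, and at them C7-S8 and C9-S8 break, C7-C6 and C2-C9 rise to double bonds, and C6-C2 drops to a single bond. The labelled atoms bear 0.58 e less charge, whatever its sign, at the transition state than at the reactant end of the path. In every 100 steps computed alike whose labelled atoms bear over 0.10 e less charge, signs aside, at the transition state, acetonitrile in the conductor-like model lowers the barrier in 31, raises it in 33 and leaves it about the same in 36: this step belongs to the 33 with the higher barrier; in SMD acetonitrile raises this step's barrier. B3LYP-D3(BJ)/def2-SVP puts this step's gas-phase barrier too low: on the same geometries ωB97M-V/def2-TZVP gives 31.4 kcal/mol.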